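In `O=C[C:6]1=[C:7](c2ccccc2)[CH2:1][N:8]=[N:4][CH2:9]1>>O=C[C:6]([C:7](c1ccccc1)=[CH2:1])=[CH2:9].[N:8]#[N:4]`, the groups at and beside the reacting atoms can be read off the left-hand side: a phenyl group on C7, next to the methylene carbon C1, and a formyl group on C6, next to the methylene carbon C9.

As drawn, from left to right, this step is a retro-Diels-Alder loss of dinitrogen from a 3,6-dihydropyridazine to a diene.

The reactant `O=C[C:6]1=[C:7](c2ccccc2)[CH2:1][N:8]=[N:4][CH2:9]1` is a six-membered ring of four carbons and two nitrogens. In it C1 is bonded to N8 and C9 to N4, while a double bond joins N4 and N8 and another joins C7 and C6. Two molecules stand on the right. The first, `[CH2:9]=[C:6](C=O)[C:7](=[CH2:1])c1ccccc1`, is an open-chain diene whose four carbons run in the row C1, C7, C6, C9, with C1 and C9 as its methylene ends. The second, `[N:8]#[N:4]`, is dinitrogen, built from N8 and N4. Two bonds break, C1-N8 and C9-N4, and the ring is gone. No pair of atoms is newly joined on the product side: each bond there links atoms already bonded in the reactant. N4-N8 rises to a triple bond. C1-C7 rises to a double bond, and C6-C9 rises to a double bond. C7-C6 drops to a single bond.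

Reaction energies are differences between the separate, relaxed molecules of the two sides; the energies are electronic, in the gas phase; one set of geometries, optimised at B3LYP-D3(BJ)/def2-SVP, serves both levels. The reaction energy of this step is -33.6 kcal/mol at M06-2X/def2-TZVP, -33.1 kcal/mol at ωB97M-V/def2-TZVP; the shift is +0.5 kcal/mol. Within the class, over 345 counted steps, the median shift is +1.1 kcal/mol and eight of ten fall between +0.6 kcal/mol and +1.8 kcal/mol; among those counted, this step lies under that span. As to a further step of the class, the class's rule gives that step's reaction energy at ωB97M-V/def2-TZVP as the one at M06-2X/def2-TZVP plus 1.1 kcal/mol, usually to within 0.7 kcal/mol, as far as that span reaches from the median; the margin tells how well the one level can stand in for the other in this class, not how accurate either is. On this step: -33.6 kcal/mol plus 1.1 kcal/mol gives -32.5 kcal/mol, against -33.1 kcal/mol at ωB97M-V/def2-TZVP, 0.6 kcal/mol away, inside the margin; a step beyond the span's end nearer the median can still lie inside the margin, which is the span's longer side.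

How often such an estimate holds was counted on some computed cases of the class; for further cases it may hold less often.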